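`CC(C)[C:2]#[N+:6][O-:4].CO[C:8]#[CH:5]>>CO[c:8]1[c:2](C(C)C)[n:6][o:4][cH:5]1`

`CC(C)[C:2]#[N+:6][O-:4].FC(F)(F)[C:8]#[CH:5]>>CC(C)[c:2]1[n:6][o:4][cH:5][c:8]1C(F)(F)F`

The two reactions shown share their class: either one, taken from left to right as drawn, is a 1,3-dipolar cycloaddition of a nitrile oxide to an alkyne.

Same in both members: the left-hand side holds one nitrile oxide, with an isopropyl group on C2, C2 triple-bonded to N6, and O4 on N6, the formal plus charge on N6 and the formal minus charge on O4. Its partner on that side is in each case a terminal alkyne, C8 triple-bonded to C5, with one hydrogen on C5. The right-hand side is a single molecule in both members, a five-membered ring running C2, N6, O4, C5, C8 and back to C2. Two bonds are new there: C2-C8 forms and O4-C5 forms. C2-N6 drops to a double bond, C8-C5 drops to a double bond, and the two formal charges are gone. The one thing swapped is the group on C8. In the methoxy member it is a methoxy group, bound through its oxygen; in the trifluoromethyl member it is a trifluoromethyl group, bound through its carbon. On both sides of each reaction that group sits directly on C8, an atom whose bonds change: on an alkyne carbon at the left, on the ring carbon carrying the new C2-C8 bond at the right.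

Structures are not part of the comparison: reactants and products are those of B3LYP-D3(BJ)/def2-SVP, and so are the harmonic frequencies; only the kind of energy changes; level and medium stay B3LYP-D3(BJ)/def2-SVP and the gas phase; a difference of 1.0 kcal/mol or less is too close to call; above that, the lower reaction energy is the more negative or less positive one; one definition serves both members: right-hand side less left-hand side, taken between the separate, relaxed molecules of the two sides; free energy is meant at 298.15 K, with each molecule as an ideal gas at 1 atm; where two molecules become one, the free motion of two is traded for vibration in one, and the entropy so lost puts the reaction energy in free energy above the electronic one. The reaction energies in electronic energy are -85.3 kcal/mol (the methoxy member) and -88.0 kcal/mol (the trifluoromethyl member); the two differ by 2.7 kcal/mol, with the trifluoromethyl member the lower. For the reaction energy in free energy the calculation returns -66.2 kcal/mol for the methoxy member and -70.0 kcal/mol for the trifluoromethyl member: the trifluoromethyl member is lower in reaction energy by 3.8 kcal/mol. The difference, the trifluoromethyl member's reaction energy less the methoxy member's, is itself a reaction energy: that of a formal exchange, the trifluoromethyl member's reaction run forwards and the methoxy member's run backwards. The step from electronic energy to free energy changes the reaction energy of the methoxy member by +19.1 kcal/mol and that of the trifluoromethyl member by +18.0 kcal/mol; that takes the difference from -2.7 kcal/mol to -3.8 kcal/mol: a change of 1.1 kcal/mol. For 245 counted pairs from 172 reactions of the class, the median sizes are 17.8 kcal/mol for the shift of a reaction energy and 0.7 kcal/mol for the change of a difference; in eight pairs out of ten the change stays at 1.3 kcal/mol or less; a lower member can be named in electronic energy in 156 pairs: in free energy the same member is lower in 143, the other in none, and the call is too close in 13; this pair is one of the pairs counted for the class. On a further pair from this class, the difference in electronic energy is kept as the estimate in free energy, with 1.3 kcal/mol either way covering eight cases out of ten; of the 156 ranked pairs the ranking survives in 143; single reaction energies are shifted at least twice as much, 17.8 kcal/mol against 0.7 kcal/mol in the median; whether the harmonic treatment is right in itself, these counts do not say. In this pair the difference changes by 1.1 kcal/mol, within the rule's 1.3 kcal/mol; and the trifluoromethyl member keeps the lower reaction energy from electronic energy to free energy.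

How often such an estimate holds was counted on some computed cases of the class; for further cases it may hold less often.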